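Notes to self, two reactions to keep straight. The ethyl member is `CCC(CC)[S@@H+:2][SiH2-:9]>>CCC(CC)[S:2][SiH3:9]`, and the 3-fluorophenyl member is `Fc1cccc(C(c2cccc(F)c2)[S@@H+:2][SiH2-:9])c1>>Fc1cccc(C(c2cccc(F)c2)[S:2][SiH3:9])c1`. Read from left to right, both reactions drawn here are of one class: each is a shift of a hydrogen from sulfur to silicon in the Lewis adduct of a silylene with a single thiol molecule, the second half of the insertion into the S-H bond, computed in the gas phase.

The reacting core is the same in both. S2 carries three bonds, to Si9, to H2 and to one carbon, and bears the formal positive charge. Si9 carries two hydrogens besides its bond to S2 and bears the formal negative charge, so each reactant is neutral overall, with the two charges on neighbouring atoms. In both reactions the Si9-H2 bond forms and the S2-H2 bond breaks, in the same step. The bond between S2 and Si9 is drawn single on both sides of the arrow. The carbon on S2 is unlabelled and holds one hydrogen, and none of its bonds forms or breaks.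

The one thing that differs is the pair of groups on that carbon. In the ethyl member it bears two ethyl groups; in the 3-fluorophenyl member it bears two 3-fluorophenyl groups. Each of those rings has six carbons, with one fluorine meta to the ring's link to the central carbon. The varied groups therefore sit on no reacting atom: they hang on the carbon next to S2, two bonds from S2 itself.

Each product is neutral with no formal charges: S2 has two bonds, to that carbon and to Si9, and Si9 has three hydrogens, the former H2 among them.

The geometries come from B3LYP-D3(BJ)/def2-SVP for both levels; electronic energy and the gas phase apply to every barrier here; a barrier means, for both members, the height above the reactant at its lowest located minimum; which barrier is the lower is said only for gaps over 1.0 kcal/mol. The ethyl member's barrier stands at 16.3 kcal/mol and the 3-fluorophenyl member's at 14.8 kcal/mol at B3LYP-D3(BJ)/def2-SVP; the gap is 1.5 kcal/mol, and the lower barrier is the 3-fluorophenyl member's. The barriers at B3LYP-D3(BJ)/def2-TZVP are 17.4 kcal/mol for the ethyl member and 16.1 kcal/mol for the 3-fluorophenyl member: the 3-fluorophenyl member has the lower barrier, by 1.3 kcal/mol. The ethyl member's barrier moves by +1.1 kcal/mol from B3LYP-D3(BJ)/def2-SVP to B3LYP-D3(BJ)/def2-TZVP, the 3-fluorophenyl member's by +1.3 kcal/mol: the gap (the 3-fluorophenyl member's barrier less the ethyl member's) goes from -1.5 kcal/mol to -1.3 kcal/mol and so moves by 0.2 kcal/mol. Among 123 counted pairs that 117 reactions of the class form, a barrier's move has a median size of 1.3 kcal/mol, a gap's move one of 0.2 kcal/mol, and eight of ten gaps move by no more than 0.4 kcal/mol; taken over the 50 pairs whose gap is called at B3LYP-D3(BJ)/def2-SVP: the same order at B3LYP-D3(BJ)/def2-TZVP in 41, the other order in none, too close to call in 9; this pair is among those counted. Where a further pair of the class comes in, take the gap at B3LYP-D3(BJ)/def2-SVP as the estimate of the gap at B3LYP-D3(BJ)/def2-TZVP, usually to within 0.4 kcal/mol; a single barrier is another matter: its median move, 1.3 kcal/mol, is at least twice the gap's, 0.2 kcal/mol; none of these numbers says how accurate either level is. The gap of this pair moves by 0.2 kcal/mol, which lies within the 0.4 kcal/mol that covers eight cases of ten; and the order stands: the lower barrier is the 3-fluorophenyl member's at B3LYP-D3(BJ)/def2-SVP and at B3LYP-D3(BJ)/def2-TZVP.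

How often such an estimate holds was counted on some computed cases of the class; for further cases it may hold less often.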